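The bonds at stake in `CC(C)[C-:5]([N+:3](C)=[CH2:4])/[CH:9]=[C:8](/C)[CH3:7]>>CC(C)/[C:5]([N:3](C)[CH3:4])=[CH:9]/[C:8](C)=[CH2:7]` are H7-C7, which breaks, and H7-C4, which forms. The step drawn here, read from left to right, is a [1,6] shift of hydrogen from a methyl group, cis to the dipole on the far carbon of the vinyl group, to the methylene end of a vinyl azomethine ylide, giving an N-methyl-1-aminodiene. In the reactant as drawn, N3 carries a formal positive charge and a double bond to the methylene carbon C4, while C5, next to N3, carries a formal negative charge. From C5 the chain runs on through C9 and C8 to the methyl carbon C7, which holds H7. Atoms C4 and C7 thus stand at the two ends of a chain of six heavy atoms, with N3, C5, C9 and C8 between them. The drawing changes along this chain as well: N3-C4 drops to a single bond, C9-C5 rises to a double bond, C8-C9 drops to a single bond, and C7-C8 rises to a double bond. Both formal charges are gone in the product, where C4 is a methyl group on N3 and C7 is a terminal methylene carbon.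

The saddle point for this shift and the minima on both sides were optimised at B3LYP-D3(BJ)/def2-SVP in the gas phase. The two further levels, PBE0-D3(BJ)/def2-TZVP and ωB97X-D/def2-SVP, are single points on those geometries. Two questions stay open. How high is the barrier to moving H7 from C7 to C4? How far does that number differ from one level to the next? For the energies that come, unless the sentence names something else, read every energy as electronic energy at B3LYP-D3(BJ)/def2-SVP in the gas phase and every barrier as measured from the reactant at its lowest located minimum.

In the calculation, from B3LYP-D3(BJ)/def2-SVP to PBE0-D3(BJ)/def2-TZVP//B3LYP-D3(BJ)/def2-SVP the barrier, counted from the reactant at its lowest located minimum, moves by 0.3 kcal/mol: the two values count as about the same; both barriers are in electronic energy in the gas phase. For the remaining level, from B3LYP-D3(BJ)/def2-SVP to ωB97X-D/def2-SVP//B3LYP-D3(BJ)/def2-SVP the barrier, counted from the reactant at its lowest located minimum, moves by 0.2 kcal/mol: the two values count as about the same; both barriers are in electronic energy in the gas phase.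

With the shifts stated, the barriers themselves come in the same order of levels, beginning with the level of the optimisation. On the geometries optimised at B3LYP-D3(BJ)/def2-SVP, the saddle point's and those of the minima on both sides, the barrier in electronic energy above the reactant at its lowest located minimum in the gas phase comes to 6.0 kcal/mol at B3LYP-D3(BJ)/def2-SVP, 6.3 kcal/mol at PBE0-D3(BJ)/def2-TZVP and 5.8 kcal/mol at ωB97X-D/def2-SVP.

What remains is the energy of the whole step, from the formally charged reactant to the uncharged product, taken in the same order. The computed balance for the step is a reaction energy that comes to -21.0 kcal/mol between the reactant and the product, each at its lowest located minimum, in electronic energy at B3LYP-D3(BJ)/def2-SVP in the gas phase. A second single-point count yields a reaction energy that comes to -20.2 kcal/mol between the reactant and the product, each at its lowest located minimum, in electronic energy at PBE0-D3(BJ)/def2-TZVP//B3LYP-D3(BJ)/def2-SVP in the gas phase. The third count brings a reaction energy that comes to -24.6 kcal/mol between the reactant and the product, each at its lowest located minimum, in electronic energy at ωB97X-D/def2-SVP//B3LYP-D3(BJ)/def2-SVP in the gas phase.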